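A: Here is what the forecaster saw: `c1(cc(ccc1)Cn1c(n[c:9]([Cl:4])c1-c1[nH]c2c(cccc2)n1)CCCC)C.C(C[NH2:3])C>>c1(C)cc(Cn2c(-c3nc4c([nH]3)cccc4)[c:9](nc2CCCC)[NH2+:3]CCC)ccc1.[Cl-:4]`. The forecaster reasoned that an ammonium and chloride ion pair would form with no proton lost, and that this charge separation would be costly in the gas phase.

B: What is the step, as drawn?

A: The drawing shows an attack of a neutral amine on a heteroaryl carbon that bears chlorine. Bond C9-N3 forms and C9-Cl4 breaks.

B: How did the forecaster judge the ring?

A: The forecaster thought the imidazole a poor electrophile. It reasoned that the nitrogen bearing the benzyl group would donate its lone pair into the ring, and that the butyl group would add slightly to this. Some activation should come from the ring nitrogen next to C9, and the benzimidazolyl group should offer modest withdrawal. The hydrogen on the benzimidazole nitrogen was expected to make a weak contact with the departing chlorine, and the amine hydrogens should help in the same manner.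

B: And the transition state?

A: The forecaster judged a stable addition intermediate unlikely in the gas phase. It pictured a single transition state with C9-N3 only moderately longer than a normal single bond. It expected C9-Cl4 to be heavily stretched because chloride would have to separate considerably to gain electrostatic stabilisation.

B: How did that bear on the barrier?

A: The forecaster reasoned that the ring and the charge separation would push the barrier up, and that those contacts would bring it down somewhat.

B: So what does the calculation give?

A: Gas-phase free energy (low modes after Grimme, 298 K, 1 atm) is meant, counted from the two partners' complex. The source of both energies and geometries is a neural network potential, OrbMol v2. For the overall step there is a -13.0 kcal/mol reaction energy from the first minimum to the last, the products staying together as an ion pair. The climb itself is a barrier that comes to 36.9 kcal/mol. The blind guess of 45.0 kcal/mol for the barrier proved 8.1 kcal/mol too high. The barrier starts from a single arrangement and conformer of the partners, and a lower one is not ruled out.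

B: Now the bonds.

A: GFN2-xTB yielded the Wiberg bond orders and the charges. The saddle point shows C9-N3 with a bond order of 0.50 in the transition state and C9-Cl4 with a bond order of 0.76. In that structure, the substrate has taken up electron density at the saddle point, and the propylamine has given up electron density at the saddle point.

B: What about the distances of the new bond?

A: Next comes C9-N3 at 1.44 Å at the path's product end, beside C9-N3 at 1.77 Å in the transition structure. The guess of 1.65 Å for C9-N3 was 0.12 Å too short.

B: And the carbon-chlorine bond?

A: The calculation yields C9-Cl4 measuring 1.73 Å at the start of the path, beside C9-Cl4 at 1.92 Å at the transition state. The forecast of 2.35 Å for C9-Cl4 ended up 0.43 Å too long. The potential was trained to match ωB97M-V with def2-TZVPD. To agree with DFT on similar steps, the energy of the saddle point was lowered by three tenths of a kcal/mol.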